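`O=[C:5]1[CH2:9]/[C:6](=C/OC(F)(F)F)[O:7]1`

C9-C5, O7-C6, C9-C6 and C5-O7 are the bonds to watch in the reaction as drawn: `O=[C:5]1[CH2:9]/[C:6](=C/OC(F)(F)F)[O:7]1>>O=[C:5]=[O:7].FC(F)(F)OC=[C:6]=[CH2:9]`. As drawn, from left to right, this step is a loss of carbon dioxide from a 4-alkylidene beta-lactone to an allene. The reactant `O=[C:5]1[CH2:9]/[C:6](=C/OC(F)(F)F)[O:7]1` holds a four-membered ring of C5, C9, C6 and O7. C5 is the carbonyl carbon of the lactone: it carries an exocyclic oxygen by a double bond and is joined to the ring oxygen O7 and to C9. C9 is a methylene carbon, bearing two hydrogens and joined to C5 and C6. C6 is joined to C9 and O7 and carries an exocyclic double bond to a methine carbon. That methine carbon bears the trifluoromethoxy group through its oxygen. In the step, the two ring bonds C9-C5 and O7-C6 break, and the ring is gone. C9-C6 rises to a double bond: C6 is now the central carbon of the allene `[CH2:9]=[C:6]=COC(F)(F)F`, with C9 as its methylene end. C5-O7 rises to a double bond: C5 now bears two double-bonded oxygens in `O=C=O`. The two barriers are taken from the reactant at its lowest located minimum; one level serves throughout, B3LYP-D3(BJ)/def2-SVP in the gas phase, for geometries and harmonic frequencies too; in this class one molecule passes through the saddle point. At absolute zero the vibrations still hold energy, the zero-point energy; its change up to the saddle point corrects the electronic barrier. In electronic energy the barrier is 54.5 kcal/mol, with zero-point energy 51.2 kcal/mol: this step's correction comes to -3.3 kcal/mol. 60 of this class's steps give a median correction of -3.0 kcal/mol; their middle four fifths span -3.3 kcal/mol to -2.7 kcal/mol; the step told here lies at the lower end of that range. A margin of 0.3 kcal/mol around the electronic barrier less 3.0 kcal/mol took in at least four in five of these steps: keep it for a further step. The rule's answer for this step is 51.5 kcal/mol, the calculated barrier 51.2 kcal/mol; they part by 0.3 kcal/mol: inside the margin.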